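Start with what is drawn. The reactant `C[C@H:4]1[C@@H](C#N)[N:6]1C` is a three-membered ring made of the nitrogen N6 and two carbons. N6 carries a methyl group. The ring carbon C4 carries a methyl group and the hydrogen H4. The other ring carbon carries the cyano group, so that group is next door to C4 and not on it. In the product `C[C-:4]1[C@@H](C#N)[NH+:6]1C` the ring is still closed, N6 has a formal positive charge and C4 a formal negative one. Two bonds change: C4-H4 breaks and N6-H4 forms. C4 and N6 are bonded to each other, so the three reacting atoms make a ring of three at the transition state. With labels the step is `C[N:6]1[C@H](C#N)[C@@H:4]1C>>C[NH+:6]1[C@H](C#N)[C-:4]1C`.

What would one expect from these drawings alone? The forecaster reasoned that the hydrogen would have to bridge two neighbouring atoms with only weak help from the nitrogen lone pair. It thought that the negative charge on C4 would get no direct support from the cyano group on the other carbon, and that the separated charges would go unshielded in the gas phase. The forecaster concluded that the product should be costly to reach and that the barrier should be very high. The forecaster inferred that the transition state should lie close to the product and so be late. It reasoned that H4 would have to move away from C4 before finding the lone pair, so that C4-H4 would change before N6-H4. The forecaster still pictured a single continuous motion through one transition state, and it expected one stage.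

Two conventions are needed for the walk along the path. For the energies, barriers are counted from the minimum at the reactant end of the path; unless something else is named they are given in electronic energy, in the gas phase, at B3LYP-D3(BJ)/def2-SVP. For the bonds, by bond order is meant the Wiberg bond order in the IAO basis, by charge the IAO charge.

The place to look near the reactant end is H4 itself, and how it stands between its old partner and its new one. The calculation gives this much: 10% into the stretch of the path in which the bonds change, the electronic energy at B3LYP-D3(BJ)/def2-SVP in the gas phase stands at 64.9 kcal/mol above the minimum at the reactant end of the path; N6-H4 is 1.60 Å long (bond order 0.09), C4-H4 is 1.13 Å long (0.84).

Where does the top of the path lie? According to the calculation, the transition state comes at 50% of the stretch of the path in which the bonds change. On that question of position, the blind forecast that the transition state would be late does not hold: judged by how far the bond changes have come, the transition state is central. The top itself comes out as a 79.6 kcal/mol barrier in electronic energy above the minimum at the reactant end of the path at B3LYP-D3(BJ)/def2-SVP in the gas phase. A second functional on the same geometry gives a 77.9 kcal/mol barrier in electronic energy above the minimum at the reactant end of the path at ωB97M-V/def2-TZVP//B3LYP-D3(BJ)/def2-SVP in the gas phase. As for the height, the blind forecast of 60.0 kcal/mol for the barrier in electronic energy above the minimum at the reactant end of the path at B3LYP-D3(BJ)/def2-SVP in the gas phase came out 19.6 kcal/mol too low.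

Next comes the question of sequence for the two bonds to H4. The calculation finds that C4-H4 is half changed at 46% of the stretch of the path in which the bonds change, and that N6-H4 is half changed at 47% of that stretch. On the sequence, the blind forecast that C4-H4 would change before N6-H4 along the path stays open: the calculation does not settle it. On the shape of the path, the forecast that the path would run in one stage holds: along the path the bonds change in one stage.

What is left to check is the product end, where H4 should be looked at once again between C4 and N6, along with the energy there. In the calculation, 95% into the stretch of the path in which the bonds change, the electronic energy at B3LYP-D3(BJ)/def2-SVP in the gas phase stands at 73.4 kcal/mol above the minimum at the reactant end of the path; N6-H4 is 1.06 Å long (bond order 0.79), C4-H4 is 1.69 Å long (0.11).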